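On the left of `C[Si](C)(C)O[C:6]1=[C:7](C)[CH2:3]O[CH2:4]1>>C[Si](C)(C)O[c:6]1[c:7](C)[cH:3]o[cH:4]1.[H][H]`, a trimethylsilyloxy group sits on C6 and a methyl group on C7, the two carbons of the ring double bond. The step drawn here, read from left to right, is a loss of dihydrogen from a five-membered ring (a 1,4-elimination across the ring). A single molecule stands on the left, a dihydrofuran whose ring holds four carbons and one oxygen. The two remaining ring carbons, C3 and C4, are methylene groups with the ring oxygen between them. C3 stands beside C7, on the methyl side, and C4 stands beside C6, on the silyloxy side. Each methylene carries two hydrogens, and one of each pair is named here after its carbon: H3 on C3 and H4 on C4. The right side holds two molecules: `C[c:7]1[cH:3]o[cH:4][c:6]1O[Si](C)(C)C`, a furan, and `[H][H]`, dihydrogen. H4-H3 is the one new bond, joining the named hydrogens. Two bonds are gone: C3-H3 and H4-C4. As drawn, C4-C6 rises to a double bond, C7-C3 rises to a double bond, and C6-C7 drops to a single bond. On the product side, C3 and C4 each carry one hydrogen. For both reaction energies the reactant side's energy is taken off the product side's: a difference between the separate, relaxed molecules of the two sides; in this class one molecule becomes two; energies, geometries and harmonic frequencies alike come from B3LYP-D3(BJ)/def2-SVP, gas phase. In electronic energy the reaction energy is 16.6 kcal/mol, with zero-point energy 8.7 kcal/mol: this step's correction comes to -7.9 kcal/mol. Every vibration keeps some energy even at absolute zero, its zero-point energy; where one molecule splits, some of its vibrations turn into translation and rotation of the two parts, which takes from the product side's zero-point energy. For the 8,144 computed steps of whatever class in which one molecule becomes two, the largest with 24 non-hydrogen atoms, the middle one of the corrections is -3.8 kcal/mol; four in five stay between -5.0 kcal/mol and -2.4 kcal/mol; so a step of no known class is estimated by its electronic reaction energy less 3.8 kcal/mol, with 1.4 kcal/mol as the margin. Within the class, over 210 counted steps, the correction has its median at -7.7 kcal/mol; -8.9 kcal/mol to -7.6 kcal/mol holds four of five; the step told here stands inside that range. The finer rule puts the reaction energy with zero-point energy of a further step of the class at its electronic reaction energy less 7.7 kcal/mol, margin 1.2 kcal/mol, that range's farthest reach from its median; the two margins come from how far the corrections scatter; the error of the level itself is in neither. Here the rule by the count of molecules yields 12.8 kcal/mol and the calculation 8.7 kcal/mol: a gap of 4.1 kcal/mol, outside that rule's margin of 1.4 kcal/mol. The class's rule on this step: 16.6 kcal/mol less 7.7 kcal/mol gives 8.9 kcal/mol, 0.2 kcal/mol from the computed 8.7 kcal/mol, inside the class's margin of 1.2 kcal/mol; on this step the class's rule is the closer of the two.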